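`CC[N:9]=[N+:7]=[N-:6].CCO[C:3](C)=[CH2:8]`

What does "the barrier" of this step mean, when one saddle point carries several correct numbers?

The ring in which the bonds change has five atoms, N9, N7, N6, C8 and C3, in the reaction `CC[N:9]=[N+:7]=[N-:6].CCO[C:3](C)=[CH2:8]>>CCO[C@@:3]1(C)[N:9](CC)[N:7]=[N:6][CH2:8]1`. As drawn, from left to right, this step is a 1,3-dipolar cycloaddition of an azide to an alkene. N9 carries the ethyl group, and N6 is the terminal nitrogen of the azide. C3 carries the ethoxy and methyl groups, and C8 is the methylene end of the alkene. Two bonds form, N9-C3 and N6-C8. C3-C8 drops to a single bond, and so does N9-N7. The product has a double bond between N7 and N6.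

How high does this saddle point stand? Which kind of energy does a quoted number carry, and from which starting point is it counted?

Unless something else is named, barriers are counted from the separated molecules and given in electronic energy, in the gas phase, at ωB97M-V/def2-TZVP//B3LYP-D3(BJ)/def2-SVP. On that convention, the step has a barrier that comes to 21.5 kcal/mol in electronic energy above the separated molecules at ωB97M-V/def2-TZVP//B3LYP-D3(BJ)/def2-SVP in the gas phase.

Bare electronic energy is the start, and each kind of energy after it brings its own terms. With the zero-point term, the step shows a barrier that comes to 22.2 kcal/mol in electronic energy with zero-point energy above the separated molecules at ωB97M-V/def2-TZVP//B3LYP-D3(BJ)/def2-SVP in the gas phase. The enthalpy of activation is the difference in enthalpy between the transition state and the reactants, that is, the electronic energy difference corrected for zero-point energy and for thermal energy of vibration, rotation and translation. Enthalpy gives the step a barrier that comes to 21.8 kcal/mol in enthalpy above the separated molecules at ωB97M-V/def2-TZVP//B3LYP-D3(BJ)/def2-SVP in the gas phase. At B3LYP-D3(BJ)/def2-SVP in the gas phase, enthalpy in place of electronic energy moves the barrier, counted from the separated molecules, by 0.3 kcal/mol: the two values count as about the same.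

Free energy comes next, with a barrier that comes to 34.1 kcal/mol in free energy (harmonic, 1 atm) above the separated molecules at ωB97M-V/def2-TZVP//B3LYP-D3(BJ)/def2-SVP in the gas phase. At B3LYP-D3(BJ)/def2-SVP in the gas phase, free energy (harmonic, 1 atm) in place of electronic energy raises the barrier, counted from the separated molecules, by 12.6 kcal/mol. The treatment of the low modes gives another number, a barrier that comes to 35.2 kcal/mol in free energy (low modes after Grimme, 1 atm) above the separated molecules at ωB97M-V/def2-TZVP//B3LYP-D3(BJ)/def2-SVP in the gas phase. A change of standard state brings a barrier that comes to 32.2 kcal/mol in free energy (harmonic, 1 M) above the separated molecules at ωB97M-V/def2-TZVP//B3LYP-D3(BJ)/def2-SVP in the gas phase. Low modes and standard state taken up at once bring a barrier that comes to 33.3 kcal/mol in free energy (low modes after Grimme, 1 M) above the separated molecules at ωB97M-V/def2-TZVP//B3LYP-D3(BJ)/def2-SVP in the gas phase.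

From where is the count made? From the complex, free energy gives a barrier that comes to 28.1 kcal/mol in free energy (harmonic, 1 M) above the complex of the two partners at ωB97M-V/def2-TZVP//B3LYP-D3(BJ)/def2-SVP in the gas phase. The same starting point gives the step a barrier that comes to 26.0 kcal/mol in electronic energy above the complex of the two partners at ωB97M-V/def2-TZVP//B3LYP-D3(BJ)/def2-SVP in the gas phase. Counted from the complex of the two partners the barrier in electronic energy at B3LYP-D3(BJ)/def2-SVP in the gas phase is 6.6 kcal/mol higher than counted from the separated molecules. The depth of the complex is no sharp number here: in a double-zeta basis close partners borrow each other's basis functions, and that lowers both the complex and the transition state by a few kcal/mol against the separated molecules.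

The step ends in a -21.1 kcal/mol reaction energy in electronic energy between the minima at the two ends of the path at B3LYP-D3(BJ)/def2-SVP in the gas phase. The path ends in a -26.7 kcal/mol reaction energy in electronic energy between the minima at the two ends of the path at ωB97M-V/def2-TZVP//B3LYP-D3(BJ)/def2-SVP in the gas phase.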